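`CC(=O)N[c:7]1o[cH:1][cH:8][cH:3]1.c1coc(C[CH:2]=[O:9])c1`

Let us begin with what is on the board. An amide nitrogen sits on C7 of the furan, and C7 is bonded to the ring oxygen. On the other side of that oxygen, C1 still carries its hydrogen. The partner is an aldehyde, and its carbon C2 is attached to a methylene group that leads on to a second furan ring. The reaction as drawn is `CC(=O)N[c:7]1o[cH:1][cH:8][cH:3]1.c1coc(C[CH:2]=[O:9])c1>>CC(=O)N[C@@:7]12O[C@@H:1]([CH:8]=[CH:3]1)[O:9][C@H:2]2Cc1ccco1`. Two bonds form, C7-C2 and C1-O9, while C2-O9 drops to a single bond and C3-C8 rises to a double bond. As drawn, from left to right, this step is a hetero-Diels-Alder reaction of a diene with a heterodienophile.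

How high should the climb be? The forecaster reasoned that the nitrogen on C7 would push electron density into the furan, and that the aldehyde carbon would accept it. It expected that pairing to lower the barrier relative to an unactivated furan with an aldehyde. It reasoned that the furan would give up its ring stabilisation in the transition state, and that this would cost energy on the way up.

And the overall balance? The forecaster argued that the furan would lose that stabilisation for good, and that the aldehyde would trade its strong double bond for an ordinary single bond. It expected the new carbon-carbon bond to be partly offset by the cost of the oxygen-bridged framework. It expected the new centre at C7 to give some stabilisation. The forecaster concluded that the electronic energy should go mildly downhill.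

Now the calculation. The transition state on this path is endo, with its reacting atoms in a ring of six atoms. Before we put up a number, a convention for the board: unless the sentence names something else, read every energy as electronic energy at ωB97M-V/def2-TZVP on geometries from B3LYP-D3(BJ)/def2-SVP in the gas phase and every barrier as measured from the separated molecules. For this saddle point the calculation gives a barrier that comes to 18.3 kcal/mol above the separated molecules, in electronic energy at ωB97M-V/def2-TZVP//B3LYP-D3(BJ)/def2-SVP in the gas phase. The blind forecast of 24.0 kcal/mol for the barrier in electronic energy above the separated molecules at ωB97M-V/def2-TZVP//B3LYP-D3(BJ)/def2-SVP in the gas phase was 5.7 kcal/mol too high.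

We now walk through the kinds of energy at that same saddle point. Next on the board we write a barrier that comes to 20.0 kcal/mol above the separated molecules, in electronic energy with zero-point energy at ωB97M-V/def2-TZVP//B3LYP-D3(BJ)/def2-SVP in the gas phase. After that comes a barrier that comes to 19.1 kcal/mol above the separated molecules, in enthalpy at ωB97M-V/def2-TZVP//B3LYP-D3(BJ)/def2-SVP in the gas phase.

The free energy of activation is the gap in free energy between the saddle point and the separated reactants, at a given temperature and standard state. The plain harmonic treatment brings us to a barrier that comes to 35.0 kcal/mol above the separated molecules, in free energy (harmonic, 1 atm) at ωB97M-V/def2-TZVP//B3LYP-D3(BJ)/def2-SVP in the gas phase. Handling the low modes another way, we write a barrier that comes to 35.2 kcal/mol above the separated molecules, in free energy (low modes after Grimme, 1 atm) at ωB97M-V/def2-TZVP//B3LYP-D3(BJ)/def2-SVP in the gas phase. With the other standard state, that treatment has a barrier that comes to 33.3 kcal/mol above the separated molecules, in free energy (low modes after Grimme, 1 M) at ωB97M-V/def2-TZVP//B3LYP-D3(BJ)/def2-SVP in the gas phase. The harmonic treatment at that standard state has a barrier that comes to 33.1 kcal/mol above the separated molecules, in free energy (harmonic, 1 M) at ωB97M-V/def2-TZVP//B3LYP-D3(BJ)/def2-SVP in the gas phase.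

Now we keep the geometries and change the level. One set of structures, the saddle point and the minima on both sides as optimised at B3LYP-D3(BJ)/def2-SVP, gives a barrier in electronic energy above the separated molecules in the gas phase of 17.2 kcal/mol at B3LYP-D3(BJ)/def2-SVP, 21.1 kcal/mol at B3LYP-D3(BJ)/def2-TZVP, 19.2 kcal/mol at ωB97X-D/6-311+G(d,p), 17.9 kcal/mol at ωB97X-D/def2-SVP and 18.3 kcal/mol at ωB97M-V/def2-TZVP. We set each one against the level of the geometry. To begin, set against B3LYP-D3(BJ)/def2-SVP, B3LYP-D3(BJ)/def2-TZVP//B3LYP-D3(BJ)/def2-SVP raises the barrier, counted from the separated molecules, by 3.9 kcal/mol; both barriers are in electronic energy in the gas phase. Next, set against B3LYP-D3(BJ)/def2-SVP, ωB97X-D/6-311+G(d,p)//B3LYP-D3(BJ)/def2-SVP raises the barrier, counted from the separated molecules, by 2.0 kcal/mol; both barriers are in electronic energy in the gas phase. Finally, set against B3LYP-D3(BJ)/def2-SVP, ωB97X-D/def2-SVP//B3LYP-D3(BJ)/def2-SVP moves the barrier, counted from the separated molecules, by 0.7 kcal/mol: the two values count as about the same; both barriers are in electronic energy in the gas phase.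

Where does the step lead? The step has a reaction energy that comes to 3.2 kcal/mol between the minima at the two ends of the path, in electronic energy at ωB97M-V/def2-TZVP//B3LYP-D3(BJ)/def2-SVP in the gas phase. The geometry's own level has a reaction energy that comes to 10.3 kcal/mol between the minima at the two ends of the path, in electronic energy at B3LYP-D3(BJ)/def2-SVP in the gas phase. The step also has a reaction energy that comes to -3.4 kcal/mol between the separate, relaxed molecules of the two sides, in electronic energy at ωB97M-V/def2-TZVP//B3LYP-D3(BJ)/def2-SVP in the gas phase. As for the overall balance, the blind forecast of -6.0 kcal/mol for the reaction energy in electronic energy between the separate, relaxed molecules of the two sides at ωB97M-V/def2-TZVP//B3LYP-D3(BJ)/def2-SVP in the gas phase was 2.6 kcal/mol too low.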